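`COc1cn(C)[c:8]([N:2]=[N+:1]=[N-:9])[n:6]1`

What sits around the atoms that react? C8 carries the azide group through N2, and it stands between two ring nitrogens: N6, which bears no substituent, and a nitrogen that bears a methyl group. The other neighbour of N6 is the ring carbon with the methoxy group. The remaining ring carbon carries a hydrogen and links the methoxy-bearing carbon to the methyl-bearing nitrogen.

The reaction as drawn is `COc1cn(C)[c:8]([N:2]=[N+:1]=[N-:9])[n:6]1>>COc1cn(C)[c:8]2[n:2][n:1][n:9][n:6]12`.

Which atoms can meet? The reactant has one ring of five atoms, three carbons and two nitrogens, and the azide group stands outside it as an open chain of three nitrogens. From C8 that chain runs through N2 to N1, which bears the formal positive charge, and ends at N9, which bears the formal negative charge. The methyl-bearing nitrogen already has three bonds in the drawing and N6 has two, so N6 is the ring atom that takes the end of the chain.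

What changes between the two drawings? N6-N9 forms, and it is the one new bond. It closes a second ring through N6, C8, N2, N1 and N9. The product has two rings of five atoms that share one carbon-nitrogen bond. Nothing breaks as drawn, and no atom enters or leaves: the methoxy group, the methyl group and the ring hydrogen stand where they stood, so reactant and product are isomers. Both formal charges of the azide group are gone in the drawn product.

What does this closure cost?

Each number in a solvent rests on single points at the gas-phase geometries, in electronic energy at B3LYP-D3(BJ)/def2-SVP, and is set against the gas phase; the barrier is counted from the minimum at the reactant end of the path; up to 0.5 kcal/mol counts as about the same. For this ring closure the calculation finds a barrier of 27.6 kcal/mol in the gas phase.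

With the conductor-like model, acetonitrile lowers the barrier by 0.8 kcal/mol; toluene lowers it by 0.4 kcal/mol: the second counts as about the same as in the gas phase. With SMD, acetonitrile lowers the barrier by 1.8 kcal/mol; toluene lowers it by 1.3 kcal/mol. The two continuum models part most for acetonitrile: SMD gives a barrier 1.0 kcal/mol lower than the conductor-like model.

By charge is meant the IAO charge. The labelled atoms are C8 and N6 of the ring as drawn with N2, N1 and N9 of the azide group, and at them N6-N9 forms, C8-N2 gains bond order and N1-N9 loses bond order. Signs aside, the labelled atoms bear 0.40 e less charge at the transition state than at the reactant end of the path. Of every 100 steps computed alike whose labelled atoms bear over 0.10 e less charge, signs aside, at the transition state, acetonitrile in the conductor-like model lowers the barrier in 31, leaves it about the same in 36 and raises it in 33: this step is one of the 31 with the lower barrier; in SMD acetonitrile lowers this step's barrier.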